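The question is what number stands for "the barrier" of the step `COC(OC)[C:1](=[CH2:5])[CH-:6][N+:8]#[C:2]C>>COC(OC)[C:1]1=[CH:6][N:8]=[C:2](C)[CH2:5]1`.

One bond has to be made, C2-C5, between the methylene end and the carbon that carries the methyl group, and no bond is drawn as breaking. In the same step C1-C5 drops to a single bond and C6-C1 rises to a double bond, and C2-N8, drawn triple on the left, stands double on the right. The formal charges on C6 and N8 are gone on the right. The product holds a ring of five atoms. The carbon with the two methoxy groups stays bonded to C1 on both sides. The step drawn here, read from left to right, is a 1,5-electrocyclisation of a C-vinyl nitrile ylide.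

How high is the saddle point of this step, how far does that height move from one kind of energy to the next, and what do other levels and a continuum solvent make of it?

To fix a reference, energies are given in electronic energy at ωB97M-V/def2-TZVP//B3LYP-D3(BJ)/def2-SVP in the gas phase, unless something else is named, and a barrier is counted from the reactant at its lowest located minimum. The calculation then gives the step a barrier of 10.1 kcal/mol in electronic energy above the reactant at its lowest located minimum at ωB97M-V/def2-TZVP//B3LYP-D3(BJ)/def2-SVP in the gas phase. That is the bare electronic figure, and each further kind of energy starts from it.

Zero-point energy comes in next, and the step shows a barrier of 9.8 kcal/mol in electronic energy with zero-point energy above the reactant at its lowest located minimum at ωB97M-V/def2-TZVP//B3LYP-D3(BJ)/def2-SVP in the gas phase. For enthalpy the calculation has a barrier of 9.1 kcal/mol in enthalpy above the reactant at its lowest located minimum at ωB97M-V/def2-TZVP//B3LYP-D3(BJ)/def2-SVP in the gas phase. Free energy comes next, with a barrier of 10.9 kcal/mol in free energy (harmonic, 1 atm) above the reactant at its lowest located minimum at ωB97M-V/def2-TZVP//B3LYP-D3(BJ)/def2-SVP in the gas phase. At the level of the geometries, going from electronic energy to electronic energy with zero-point energy at B3LYP-D3(BJ)/def2-SVP in the gas phase moves the barrier, counted from the reactant at its lowest located minimum, by 0.3 kcal/mol, which counts as about the same, and going from electronic energy to enthalpy at B3LYP-D3(BJ)/def2-SVP in the gas phase moves the barrier, counted from the reactant at its lowest located minimum, by 1.0 kcal/mol, which counts as about the same. Likewise, going from electronic energy to free energy (harmonic, 1 atm) at B3LYP-D3(BJ)/def2-SVP in the gas phase moves the barrier, counted from the reactant at its lowest located minimum, by 0.8 kcal/mol, which counts as about the same.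

The treatment of low modes after Grimme gives each vibration an entropy between that of a harmonic oscillator and that of a free rotor, closer to the rotor the softer the vibration, while zero-point energy and enthalpy stay harmonic. With low modes treated that way, the step shows a barrier of 10.5 kcal/mol in free energy (low modes after Grimme, 1 atm) above the reactant at its lowest located minimum at ωB97M-V/def2-TZVP//B3LYP-D3(BJ)/def2-SVP in the gas phase. Changing the standard state brings a barrier of 10.9 kcal/mol in free energy (harmonic, 1 M) above the reactant at its lowest located minimum at ωB97M-V/def2-TZVP//B3LYP-D3(BJ)/def2-SVP in the gas phase. The same change with the low modes treated as above brings a barrier of 10.5 kcal/mol in free energy (low modes after Grimme, 1 M) above the reactant at its lowest located minimum at ωB97M-V/def2-TZVP//B3LYP-D3(BJ)/def2-SVP in the gas phase.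

Which values do other levels give on unchanged geometries? In the calculation, on the geometries optimised at B3LYP-D3(BJ)/def2-SVP, the saddle point's and those of the minima on both sides, the barrier in electronic energy above the reactant at its lowest located minimum in the gas phase comes to 13.1 kcal/mol at B3LYP-D3(BJ)/def2-SVP, 13.3 kcal/mol at B3LYP/6-31G(d), 11.6 kcal/mol at ωB97X-D/6-311+G(d,p), 12.1 kcal/mol at ωB97X-D/def2-TZVP and 10.1 kcal/mol at ωB97M-V/def2-TZVP. Two comparisons come from these values. First, set against B3LYP-D3(BJ)/def2-SVP, B3LYP/6-31G(d)//B3LYP-D3(BJ)/def2-SVP moves the barrier, counted from the reactant at its lowest located minimum, by 0.2 kcal/mol, which counts as about the same, both in electronic energy in the gas phase. Second, set against B3LYP-D3(BJ)/def2-SVP, ωB97X-D/6-311+G(d,p)//B3LYP-D3(BJ)/def2-SVP lowers the barrier, counted from the reactant at its lowest located minimum, by 1.5 kcal/mol, both in electronic energy in the gas phase.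

With the first of two solvents, going from the gas phase to a conductor-like polarizable continuum model of acetonitrile at B3LYP-D3(BJ)/def2-SVP, in electronic energy, moves the barrier, counted from the reactant at its lowest located minimum, by 0.5 kcal/mol, which counts as about the same, and going from the gas phase to the SMD (solvation model based on density) continuum model of acetonitrile at B3LYP-D3(BJ)/def2-SVP, in electronic energy, moves the barrier, counted from the reactant at its lowest located minimum, by 0.5 kcal/mol, which counts as about the same. With the second, going from the gas phase to a conductor-like polarizable continuum model of toluene at B3LYP-D3(BJ)/def2-SVP, in electronic energy, moves the barrier, counted from the reactant at its lowest located minimum, by 0.3 kcal/mol, which counts as about the same, and going from the gas phase to the SMD (solvation model based on density) continuum model of toluene at B3LYP-D3(BJ)/def2-SVP, in electronic energy, moves the barrier, counted from the reactant at its lowest located minimum, by 0.2 kcal/mol, which counts as about the same.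

Where does the step lead? The step has a -50.1 kcal/mol reaction energy in electronic energy between the minima at the two ends of the path at ωB97M-V/def2-TZVP//B3LYP-D3(BJ)/def2-SVP in the gas phase. It shows a -41.1 kcal/mol reaction energy in electronic energy between the minima at the two ends of the path at B3LYP-D3(BJ)/def2-SVP in the gas phase.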